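The bonds to be made in `[CH:3]#[N+:2][O-:4].CC(C)(C)/[CH:8]=[CH:1]/[N+](=O)[O-]>>CC(C)(C)[C@@H:8]1[O:4][N:2]=[CH:3][C@H:1]1[N+](=O)[O-]` are C3-C1 and O4-C8, and no bond between two atoms of the drawn reactants disappears outright. Among the existing bonds, C3-N2 drops to a double bond and C1-C8 drops to a single bond. The partner `[CH:3]#[N+:2][O-:4]` is a nitrile oxide: C3 carries one hydrogen and is triply bonded to N2, and N2 is singly bonded to O4, with a formal positive charge on N2 and a formal negative charge on O4. C3 and O4 are the two ends of this unit, with N2 between them, and these two ends take up the new bonds. The other partner, `CC(C)(C)/[CH:8]=[CH:1]/[N+](=O)[O-]`, is an alkene drawn as the trans isomer: C8 bears a tert-butyl group, C1 bears a nitro group, and each of the two carbons carries one hydrogen. The three-atom unit adds across the two-atom unit. C3 goes to the nitro-bearing carbon C1 and O4 goes to the tert-butyl-bearing carbon C8, which places the nitro group on the carbon next to C3 and the tert-butyl group on the carbon next to O4. At the saddle point the reacting atoms form a ring of five atoms: C3, N2, O4, C8 and C1. In the product, `CC(C)(C)[C@@H:8]1[O:4][N:2]=[CH:3][C@H:1]1[N+](=O)[O-]`, a five-membered ring runs from C1 through C3, N2, O4 and C8 back to C1, with a double bond between C3 and N2 and a single bond between C1 and C8. N2 and O4 are neutral as drawn there, and the nitro group stands as it did in the alkene. C1 and C8 are stereocentres as drawn, each with its hydrogen, and C3 still carries its hydrogen. C3-C1 and O4-C8 form in the same step.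

Each number in a solvent rests on single points at the gas-phase geometries, in electronic energy at B3LYP-D3(BJ)/def2-SVP, and is set against the gas phase; the barrier is counted from the complex of the two partners; up to 0.5 kcal/mol counts as about the same. For this step the calculation gives a barrier of 17.1 kcal/mol in the gas phase. For acetonitrile, the conductor-like model lowers the barrier by 0.9 kcal/mol; SMD lowers it by 1.6 kcal/mol. For toluene, the conductor-like model lowers the barrier by 0.5 kcal/mol; SMD lowers it by 0.7 kcal/mol: the first counts as about the same as in the gas phase. Acetonitrile and toluene leave the barrier about where the other does, 0.4 kcal/mol apart, both in the conductor-like model. The charges are IAO charges. The labelled atoms are C3, N2 and O4 of the nitrile oxide and C1 and C8 of the alkene: C3-C1 and O4-C8 form between them, C3-N2 drops to a double bond and C1-C8 drops to a single bond. The labelled atoms bear 0.21 e less charge, whatever its sign, at the transition state than at the reactant end of the path. In every 100 steps computed alike whose labelled atoms bear over 0.10 e less charge, signs aside, at the transition state, acetonitrile in the conductor-like model lowers the barrier in 31, raises it in 33 and leaves it about the same in 36: this step belongs to the 31 with the lower barrier; in SMD acetonitrile lowers this step's barrier.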